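`CC(=O)O[C:9]1=[C:8](C)[CH2:1][N:2]=[N:5][CH2:6]1`

Look at what sits on the ring: an acetoxy group on C9, a methyl group on C8, and a double bond joining those two carbons. C1 and C6 are plain methylene carbons, and each carries one nitrogen: C1 is bonded to N2 and C6 to N5, with a double bond between N2 and N5. The drawn ring has six atoms. The step to think through is `CC(=O)O[C:9]1=[C:8](C)[CH2:1][N:2]=[N:5][CH2:6]1>>CC(=O)O[C:9]([C:8](C)=[CH2:1])=[CH2:6].[N:2]#[N:5]`. The step drawn here, read from left to right, is a retro-Diels-Alder loss of dinitrogen from a 3,6-dihydropyridazine to a diene.

Reading the two sides, C1-N2 and C6-N5 break. N5-N2 rises to a triple bond, and that unit leaves as dinitrogen. C1-C8 and C9-C6 rise to double bonds, while C8-C9 drops to a single bond.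

From these structures the forecaster expected one concerted cleavage of both carbon-nitrogen bonds. It thought six electrons could move around the ring with no radical intermediate. The forecaster reasoned that the nitrogen triple bond, the diene conjugation and the ring release should make the reaction strongly downhill. The forecaster argued that both bonds would have to stretch considerably before any of that paid back. It expected the barrier to come from that stretching.

Now the height of the climb. Barriers are counted from the reactant at its lowest located minimum; unless something else is named they are given in electronic energy, in the gas phase, at ωB97M-V/def2-TZVP//B3LYP-D3(BJ)/def2-SVP. The climb comes out as a 14.8 kcal/mol barrier in electronic energy above the reactant at its lowest located minimum at ωB97M-V/def2-TZVP//B3LYP-D3(BJ)/def2-SVP in the gas phase. The blind forecast of 30.0 kcal/mol for the barrier in electronic energy above the reactant at its lowest located minimum at ωB97M-V/def2-TZVP//B3LYP-D3(BJ)/def2-SVP in the gas phase came out 15.2 kcal/mol too high.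

The path also begins at a minimum of its own, and that gives a second starting point for the count. Here the calculation has a 14.8 kcal/mol barrier in electronic energy above the minimum at the reactant end of the path at ωB97M-V/def2-TZVP//B3LYP-D3(BJ)/def2-SVP in the gas phase.

Next the level: same geometries, other methods. On the geometries optimised at B3LYP-D3(BJ)/def2-SVP, the saddle point's and those of the minima on both sides, the barrier in electronic energy above the reactant at its lowest located minimum in the gas phase comes to 11.9 kcal/mol at B3LYP-D3(BJ)/def2-SVP, 14.4 kcal/mol at M06-2X/6-31G(d), 13.9 kcal/mol at M06-2X/def2-TZVP, 15.5 kcal/mol at ωB97X-D/6-311+G(d,p) and 14.8 kcal/mol at ωB97M-V/def2-TZVP. Each can be set against the level of the geometries themselves. In electronic energy in the gas phase, the change from B3LYP-D3(BJ)/def2-SVP to M06-2X/6-31G(d)//B3LYP-D3(BJ)/def2-SVP raises the barrier, counted from the reactant at its lowest located minimum, by 2.5 kcal/mol. Likewise, in electronic energy in the gas phase, the change from B3LYP-D3(BJ)/def2-SVP to M06-2X/def2-TZVP//B3LYP-D3(BJ)/def2-SVP raises the barrier, counted from the reactant at its lowest located minimum, by 1.9 kcal/mol. In the same way, in electronic energy in the gas phase, the change from B3LYP-D3(BJ)/def2-SVP to ωB97X-D/6-311+G(d,p)//B3LYP-D3(BJ)/def2-SVP raises the barrier, counted from the reactant at its lowest located minimum, by 3.6 kcal/mol.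

Solvent comes last, with two continuum models for each of two solvents. Going from the gas phase to a conductor-like polarizable continuum model of acetonitrile at B3LYP-D3(BJ)/def2-SVP, in electronic energy, raises the barrier, counted from the reactant at its lowest located minimum, by 1.7 kcal/mol. Switching the model, going from the gas phase to the SMD (solvation model based on density) continuum model of acetonitrile at B3LYP-D3(BJ)/def2-SVP, in electronic energy, raises the barrier, counted from the reactant at its lowest located minimum, by 2.5 kcal/mol. Turning to the second solvent, going from the gas phase to a conductor-like polarizable continuum model of toluene at B3LYP-D3(BJ)/def2-SVP, in electronic energy, moves the barrier, counted from the reactant at its lowest located minimum, by 1.0 kcal/mol, which counts as about the same. With its other model, going from the gas phase to the SMD (solvation model based on density) continuum model of toluene at B3LYP-D3(BJ)/def2-SVP, in electronic energy, raises the barrier, counted from the reactant at its lowest located minimum, by 1.5 kcal/mol.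

Where does the step lead? The products are the diene `C=C(C)C(=C)OC(C)=O` and dinitrogen `N#N`. The calculation arrives at a reaction energy of -33.7 kcal/mol in electronic energy between the minima at the two ends of the path at ωB97M-V/def2-TZVP//B3LYP-D3(BJ)/def2-SVP in the gas phase. Beside it stands a reaction energy of -29.6 kcal/mol in electronic energy between the minima at the two ends of the path at B3LYP-D3(BJ)/def2-SVP in the gas phase. Finally comes a reaction energy of -35.6 kcal/mol in electronic energy between the separate, relaxed molecules of the two sides at ωB97M-V/def2-TZVP//B3LYP-D3(BJ)/def2-SVP in the gas phase. The blind forecast of -45.0 kcal/mol for the reaction energy in electronic energy between the separate, relaxed molecules of the two sides at ωB97M-V/def2-TZVP//B3LYP-D3(BJ)/def2-SVP in the gas phase came out 9.4 kcal/mol too low.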